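Four bonds have to be made or broken in `[CH3:5][OH:7].COC/[N:4]=[CH:8]/c1ccccc1>>[CH2:5]=[O:7].COC[NH:4][CH2:8]c1ccccc1`: H5-C8 and H7-N4 form, and H5-C5 and O7-H7 break. The left side holds methanol, `CO`, and an imine, `COC/N=C/c1ccccc1`; the right side holds formaldehyde, `C=O`, and a secondary amine, `COCNCc1ccccc1`.

The step drawn here, read from left to right, is an uncatalysed transfer of two hydrogens from an alcohol to an imine.

Read from the labels, the alcohol gives up two hydrogens from two different atoms: H5 sits on its carbon, C5, and H7 on its oxygen, O7. The imine receives them at the two ends of its double bond, H5 at the carbon C8 and H7 at the nitrogen N4. H5 passes from carbon to carbon, and H7 passes from oxygen to nitrogen. The two hydrogens leave neighbouring atoms of the alcohol and arrive on neighbouring atoms of the imine. Two further bonds change in the same step. C5-O7 rises to a double bond. C8-N4 drops to a single bond.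

The groups at these four heavy atoms can be read off the drawing. On the alcohol side, C5 bears two hydrogens besides H5 and is joined to O7. Those two hydrogens stay on C5 and end as the two hydrogens of formaldehyde. O7 is bonded only to C5 and H7. Neither atom bears a carbon group. On the imine side, C8 bears a phenyl ring and one hydrogen, and both stay on it. With H5 in place, C8 is a methylene carbon joined to the phenyl ring and to N4. N4 bears a methoxymethyl group, attached through its methylene carbon, and that group's ether oxygen stands one atom away from N4. N4 carries no hydrogen in the imine and holds the former H7 in the amine, where it is bonded to C8, to the methoxymethyl group and to the former H7. All four species are neutral as drawn, with no formal charge on any atom.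

The drawn structures fix the two ends of the step. The saddle point between them, and the path through it, belong to the calculation.

Counted from the complex of the two partners, the energies are electronic, at B3LYP-D3(BJ)/def2-SVP in the gas phase; how far a bond has come is measured by the share made of its change in Wiberg bond order from end to end of the path.

34.2 kcal/mol up to the saddle point, +6.5 kcal/mol from end to end of the path.

The saddle point in numbers: H5-C8 1.53 Å (bond order 0.33), H7-N4 1.11 Å (bond order 0.66), H5-C5 1.28 Å (bond order 0.59) and O7-H7 1.44 Å (bond order 0.23).

The 76 steps of its class, computed alike, have a median of 52% for how far the four forming and breaking bonds have come at the saddle point, and eight of ten lie between 49% and 56%; here it is 55% on the mean: this step lies at the upper edge of that span, within a point of its end.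

Up to a reaction energy of +3.8 kcal/mol, their median, these steps make up the less uphill half, with saddle points at a median of 50%; the other half at 54%: in this class the bonds have come less far at the saddle points of the less uphill steps; this step is of the more uphill half.

Three classes computed alike, in the order of their median reaction energies, each with that median and with the median of how far the bonds have come at its saddle points: 39 steps of the kind a [2+2] cycloaddition of a ketene with an alkyne to a cyclobutenone: -40.0 kcal/mol, 42%; 53 steps of the kind a 1,3-dipolar cycloaddition of a diazo compound to an imine: -14.6 kcal/mol, 37%; this step's own class, 76 steps: +3.8 kcal/mol, 52%.

Eight of ten or more of the steps of this step's class keep within 4 points of its median; allow for as much on a next step of the class; less far the less uphill that next step is.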